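In `C[O:6][CH:9](C)[NH:2][CH3:3]>>[H]/[N:2]=[CH:9]\C.C[O:6][CH3:3]`, one bond has to be made, C3-O6, and two have to be broken, C3-N2 and C9-O6. A class means here the same pattern of bonds that form, break or change their order, between the same elements; its members are steps of two public data sets, computed anew.

The reactant, `[CH3:3][NH:2][CH:9](C)[O:6]C`, is an open-chain hemiaminal ether with no formal charge. Its centre is C9, a saturated carbon that carries four different neighbours: O6, N2, a methyl group and one hydrogen. The drawn structure gives no configuration at C9. O6 is an ether oxygen, joined to C9 and to a methyl group of its own. N2 is a secondary amine nitrogen, joined to C9, to C3 and to one hydrogen. C3 is the carbon of a methyl group on that nitrogen. The reactant holds two further carbons beyond the reacting atoms, the methyl carbon on O6 and the methyl carbon on C9, and neither of them changes its bonds. No hydrogen changes its atom in this step.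

The methyl group at C3 passes from N2 to O6, while O6 parts from C9. C9-N2 rises to a double bond. At the saddle point the reacting atoms form a ring of four atoms: C3, N2, C9 and O6.

One molecule gives two. The new double bond C9-N2 stands in `[H]/[N:2]=[CH:9]\C`, the imine of acetaldehyde, where C9 now bears a methyl group and one hydrogen, and N2 bears one hydrogen. The new bond C3-O6 stands in `C[O:6][CH3:3]`, dimethyl ether, where O6 now bears two methyl groups.

On geometries from B3LYP-D3(BJ)/def2-SVP throughout: electronic energies in the gas phase, with barriers from the minimum at the reactant end of the path. Between B3LYP/def2-SVP and B3LYP-D3(BJ)/def2-SVP this step's barrier moves by -0.8 kcal/mol: from 94.2 kcal/mol to 93.4 kcal/mol. In its class, 143 steps computed alike, the same change comes to -0.3 kcal/mol in the median and to between -1.0 kcal/mol and +0.3 kcal/mol in eight of ten: this step lies inside that span. The class's median move, -0.3 kcal/mol, is small: what counts on a next step of this class computed alike is the allowance: the barrier at B3LYP/def2-SVP with the median added came within 0.7 kcal/mol of the barrier at B3LYP-D3(BJ)/def2-SVP in eight of ten or more of these steps. This step's own sum, 93.9 kcal/mol, misses its barrier at B3LYP-D3(BJ)/def2-SVP by 0.5 kcal/mol: within the allowance; taken as it is, the barrier at B3LYP/def2-SVP misses that at B3LYP-D3(BJ)/def2-SVP by 0.8 kcal/mol; this step is itself among the 143 steps counted.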